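The groups at the reacting atoms can be read straight off `C=[CH:6][CH:9]=O.N[NH2:3]>>C=[CH2:6].N[NH:3][CH:9]=O`: C9 is the carbon of an aldehyde group, C6 is the inner carbon of the vinyl group attached to it, and N3 is a hydrazine nitrogen carrying H3. A carbon-hydrogen bond forms, a carbon-nitrogen bond forms, a carbon-carbon bond breaks and a hydrogen-nitrogen bond breaks: this pattern the step shares with the other members of its class, steps that start from two molecules, all from a public data set, all recomputed alike. Of a structure only the changing bonds, and which of them have an atom in common, decide on membership; 10 non-hydrogen atoms is the largest member's size.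

One molecule is acrolein, `C=[CH:6][CH:9]=O`: a methylene end is double-bonded to C6, C6 carries one hydrogen and a single bond to C9, and C9 carries one hydrogen and a doubly bonded oxygen. The other molecule is hydrazine, `N[NH2:3]`: N3 carries H3, a second hydrogen and an amino group. C9-C6 breaks, the single bond between the vinyl carbon and the aldehyde carbon, and N3-H3 breaks on the hydrazine partner. H3-C6 forms on the vinyl carbon, and N3-C9 forms between the nitrogen and the aldehyde carbon. At the saddle point the reacting atoms C6, C9, N3 and H3 form a ring of four atoms. In the products, C6 bears the former H3 and belongs to ethene, `C=C`, while C9 is a formyl group on N3 in formylhydrazine, `NNC=O`.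

Barriers from the separated molecules, in electronic energy, in the gas phase, on geometries optimised at B3LYP-D3(BJ)/def2-SVP. At M06-2X/def2-TZVP this step's barrier is 58.1 kcal/mol, at ωB97M-V/def2-TZVP 59.1 kcal/mol: a move by +1.0 kcal/mol. Eight of ten of the 90 steps of its class computed alike show a move between +0.1 kcal/mol and +1.1 kcal/mol, with a median of +0.6 kcal/mol: this step lies inside that span. What carries over to a next step computed alike is the barrier at M06-2X/def2-TZVP plus the class's median, with an allowance of 0.5 kcal/mol, as an estimate of the barrier at ωB97M-V/def2-TZVP: it held in eight of ten or more of these steps. Taken as it is, this step's barrier at M06-2X/def2-TZVP misses the one at ωB97M-V/def2-TZVP by 1.0 kcal/mol; with the median added the sum reads 58.7 kcal/mol and misses by 0.4 kcal/mol: within the allowance. The 90 steps counted include this step.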